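`O=[N:2][N:3](O)[C:4](=O)[CH3:5]`

Four atoms make up the ring in which everything changes at the saddle point: N2, N3, C4 and C5. Note to self on how to read it from the drawing. The starting molecule is `O=[N:2][N:3](O)[C:4](=O)[CH3:5]`. N3 sits in the middle: it carries a hydroxyl group, the nitroso nitrogen N2 on one side and the acetyl carbon C4 on the other, and C4 holds the methyl carbon C5. The products are `O=[N:2][CH3:5]` and `O=[C:4]=[N:3]O`. So the methyl group has to leave the carbonyl carbon and land on the nitroso nitrogen. In bond terms: C5-N2 forms, C5-C4 breaks, N3-N2 breaks. N3-C4 rises to a double bond, and that fragment keeps the hydroxyl group on N3 and the carbonyl oxygen on C4. Whole step for reference: `O=[N:2][N:3](O)[C:4](=O)[CH3:5]>>O=[N:2][CH3:5].O=[C:4]=[N:3]O`.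

The saddle point and the minima on both sides were optimised at B3LYP-D3(BJ)/def2-SVP in the gas phase. Every other level below is a single point on those structures. Convention for these notes: unless something else is named, an energy here is an electronic energy at B3LYP-D3(BJ)/def2-SVP in the gas phase, and a barrier is counted from the minimum at the reactant end of the path.

Questions to keep in mind. How high is the barrier for pushing a methyl group across this ring? By how much does that number differ once another level is put on the same structures? What does the step cost or give back overall?

Shifts come ahead of the barriers, starting with the dispersion term left out: going from B3LYP-D3(BJ)/def2-SVP to B3LYP/def2-SVP//B3LYP-D3(BJ)/def2-SVP, in electronic energy in the gas phase, moves the barrier, counted from the minimum at the reactant end of the path, by 0.1 kcal/mol, which counts as about the same. Next level on my list: going from B3LYP-D3(BJ)/def2-SVP to M06-2X/def2-TZVP//B3LYP-D3(BJ)/def2-SVP, in electronic energy in the gas phase, raises the barrier, counted from the minimum at the reactant end of the path, by 7.3 kcal/mol. Then the remaining one: going from B3LYP-D3(BJ)/def2-SVP to ωB97M-V/def2-TZVP//B3LYP-D3(BJ)/def2-SVP, in electronic energy in the gas phase, raises the barrier, counted from the minimum at the reactant end of the path, by 6.0 kcal/mol.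

Now the barriers themselves, same order of levels: keeping the structures of the saddle point and of the minima on both sides as B3LYP-D3(BJ)/def2-SVP gave them, the barrier in electronic energy above the minimum at the reactant end of the path in the gas phase is 74.1 kcal/mol at B3LYP-D3(BJ)/def2-SVP, 74.2 kcal/mol at B3LYP/def2-SVP, 81.4 kcal/mol at M06-2X/def2-TZVP and 80.1 kcal/mol at ωB97M-V/def2-TZVP.

Reaction energies get their own paragraph. The geometry's own level yields a reaction energy in electronic energy between the minima at the two ends of the path at B3LYP-D3(BJ)/def2-SVP in the gas phase that comes to 23.2 kcal/mol. With the dispersion term left out, the computed value is a reaction energy in electronic energy between the minima at the two ends of the path at B3LYP/def2-SVP//B3LYP-D3(BJ)/def2-SVP in the gas phase that comes to 20.4 kcal/mol. The next single point has a reaction energy in electronic energy between the minima at the two ends of the path at M06-2X/def2-TZVP//B3LYP-D3(BJ)/def2-SVP in the gas phase that comes to 22.0 kcal/mol. The remaining entry in my notes is a reaction energy in electronic energy between the minima at the two ends of the path at ωB97M-V/def2-TZVP//B3LYP-D3(BJ)/def2-SVP in the gas phase that comes to 21.9 kcal/mol.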